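The forecaster thought at once of a single oxygen shifting along an allyl frame. I want to retell that before I look at any number.

I put the structures down. The reactant is `C/[CH:5]=[C:4](\C)[CH2:1][O:6]O`. The product is `C[CH:5]([O:6]O)[C:4](C)=[CH2:1]`. In the reactant O6 is bonded to C1, a methylene carbon. In the product O6 is bonded to C5, which carries a methyl group. C1-O6 breaks. C5-O6 forms. C4-C5 drops to a single bond. C1-C4 rises to a double bond. The reacting atoms make a ring of four atoms at the transition state.

Now the reasoning behind the guesses. The forecaster reasoned that only one oxygen of the peroxide takes part. It reasoned that this oxygen would have to bridge the two outer carbons of the allyl unit with poor orbital overlap. On those grounds it expected the barrier to be tall. The forecaster pictured the allyl fragment holding much of the electron density, with the peroxy group expected to sit at long distances to both carbons. It thought the methyl groups would stabilise the allyl-like fragment, so both carbon-oxygen contacts should be long rather than near covalent. The forecaster argued that the breaking bond to the primary carbon should be the shorter of the two. It expected the two distances to be roughly symmetric. The forecaster concluded that the transition state would be central.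

I turn to the saddle point and take the geometry as my opening question. How long are the two carbon-oxygen contacts? The calculation gives lengths of 2.24 Å for C5-O6 and 2.18 Å for C1-O6 at the transition state.

How much bonding is there at those distances? I fix the terms: charges are IAO charges and bond orders are Wiberg bond orders in the IAO basis, at B3LYP-D3(BJ)/def2-SVP on the data set's geometries. The calculation gives C5-O6 with a bond order of 0.35 at the transition state and C1-O6 with a bond order of 0.39. The carbon frame shows C4-C5 with a bond order of 1.42 and C1-C4 with a bond order of 1.45. On how much each oxygen contact has changed: C5-O6 has made 37% of its change in bond order, and C1-O6 has made 61% of its change in bond order. I note the mean as well: on average the two forming and breaking bonds stand at 49% of their change in bond order.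

Now I need an energy, and I state the convention: barriers are counted from the reactant as the data set optimised it on its own; unless something else is named they are given in electronic energy, in the gas phase, at B3LYP-D3/TZVP. The RGD1 data set gives the energies, at B3LYP-D3/TZVP; ours, on the set's geometries, are the bond orders and charges, at B3LYP-D3(BJ)/def2-SVP; the set assigned the saddle point to this reaction with a trained classifier, and it reports no path followed from it at a DFT level. For the forward direction the calculation gives a barrier of 47.8 kcal/mol in electronic energy at B3LYP-D3/TZVP in the gas phase (above the reactant as the data set optimised it on its own). For the two sides against each other it gives a reaction energy in electronic energy at B3LYP-D3/TZVP in the gas phase (between the molecules of the two sides, each as the data set optimised it on its own) that comes to -0.9 kcal/mol. For the way back it gives a 48.7 kcal/mol reverse barrier in electronic energy at B3LYP-D3/TZVP in the gas phase (above the product as the data set optimised it on its own).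

I go through the verdicts one by one. On the forming bond: the blind forecast of 2.25 Å for C5-O6 at the transition state was 0.01 Å too long, which counts as a hit. On the breaking bond: the forecast of 2.15 Å for C1-O6 was 0.03 Å too short, which counts as a hit. On the position of the saddle point: the blind forecast that the transition state would be central holds: the saddle point is central. On the height: the blind forecast of 44.0 kcal/mol for the barrier in electronic energy at B3LYP-D3/TZVP in the gas phase (above the reactant as the data set optimised it on its own) was 3.8 kcal/mol too low.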